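Student: Which number do I quote as the barrier of this step, when one saddle point can carry several?

Tutor: Let us begin with the drawing, `Clc1cccc([N:6]=[N+:8]=[N-:9])c1.C[C:3](C)=[CH:1]CC#N>>C[C:3]1(C)[N:9]=[N:8][N:6](c2cccc(Cl)c2)[C@@H:1]1CC#N`. On the azide, N6 carries an aryl ring with a chlorine in the meta position, and N9 is the terminal nitrogen. On the alkene, C3 carries two methyl groups, while C1 carries one hydrogen and a methylene that leads on to the cyano group. The bonds N6-C1 and N9-C3 form, C1-C3 and N6-N8 each drop to a single bond, and a ring of five atoms closes.

As drawn, from left to right, this step is a 1,3-dipolar cycloaddition of an azide to an alkene.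

From the structures alone the forecaster reasoned that an azide should add sluggishly to an unactivated alkene. It expected the two methyl groups on C3 to get in the way of the forming N9-C3 bond. The cyano group on its side chain should add slightly to the climb, and the chlorine should matter little. For the overall energy the forecaster reasoned that two sigma bonds would replace two pi bonds. It expected the new ring and the substituted carbon C3 to take back some of that gain.

Now we need one convention for every number: unless the sentence names something else, read every energy as electronic energy at ωB97M-V/def2-TZVP on geometries from B3LYP-D3(BJ)/def2-SVP in the gas phase and every barrier as measured from the separated molecules. On that footing the calculation finds a 19.7 kcal/mol barrier at ωB97M-V/def2-TZVP//B3LYP-D3(BJ)/def2-SVP in the gas phase, in electronic energy, above the separated molecules. On the height of the climb: the blind forecast of 22.0 kcal/mol for the barrier in electronic energy above the separated molecules at ωB97M-V/def2-TZVP//B3LYP-D3(BJ)/def2-SVP in the gas phase proved 2.3 kcal/mol too high.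

From that bare figure we walk through the kinds of energy, one rung at a time. The first rung is a 20.6 kcal/mol barrier at ωB97M-V/def2-TZVP//B3LYP-D3(BJ)/def2-SVP in the gas phase, in electronic energy with zero-point energy, above the separated molecules. The second rung is a 20.1 kcal/mol barrier at ωB97M-V/def2-TZVP//B3LYP-D3(BJ)/def2-SVP in the gas phase, in enthalpy, above the separated molecules. The third rung brings a 34.7 kcal/mol barrier at ωB97M-V/def2-TZVP//B3LYP-D3(BJ)/def2-SVP in the gas phase, in free energy (harmonic, 1 atm), above the separated molecules.

The vibrations need a word next. The treatment of low modes after Grimme gives each vibration an entropy between that of a harmonic oscillator and that of a free rotor, the softer the vibration the closer to the rotor, while zero-point energy and enthalpy stay harmonic. With that treatment the saddle point stands at a 35.3 kcal/mol barrier at ωB97M-V/def2-TZVP//B3LYP-D3(BJ)/def2-SVP in the gas phase, in free energy (low modes after Grimme, 1 atm), above the separated molecules.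

One choice remains, the standard state. A change of standard state leads to a 32.8 kcal/mol barrier at ωB97M-V/def2-TZVP//B3LYP-D3(BJ)/def2-SVP in the gas phase, in free energy (harmonic, 1 M), above the separated molecules. Under the Grimme treatment that same standard state gives a 33.4 kcal/mol barrier at ωB97M-V/def2-TZVP//B3LYP-D3(BJ)/def2-SVP in the gas phase, in free energy (low modes after Grimme, 1 M), above the separated molecules.

Last comes the place where the step leads. The path ends with a reaction energy of -24.4 kcal/mol at ωB97M-V/def2-TZVP//B3LYP-D3(BJ)/def2-SVP in the gas phase, in electronic energy, between the minima at the two ends of the path. The geometry method gives a reaction energy of -19.1 kcal/mol at B3LYP-D3(BJ)/def2-SVP in the gas phase, in electronic energy, between the minima at the two ends of the path. The separated molecules give a reaction energy of -32.7 kcal/mol at ωB97M-V/def2-TZVP//B3LYP-D3(BJ)/def2-SVP in the gas phase, in electronic energy, between the separate, relaxed molecules of the two sides. The blind forecast of -22.0 kcal/mol for the reaction energy in electronic energy between the separate, relaxed molecules of the two sides at ωB97M-V/def2-TZVP//B3LYP-D3(BJ)/def2-SVP in the gas phase proved 10.7 kcal/mol too high.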